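`[RhH2+:4]<-1<-2(<-[CH2:3]=[CH:8]1[C@]1([C@H]([C@@]3(CC[C@H]([C@]3(C)CC1)C)C)C)[OH:1])(<-[P:6](CC[P:2]2(c1ccccc1)c1ccccc1)(c1ccccc1)c1ccccc1)<-[OH:5]C`

A: Phosphorus, oxygen, hydrogen and an alkene all sit on Rh4 in this step: `[RhH2+:4]<-1<-2(<-[CH2:3]=[CH:8]1[C@]1([C@H]([C@@]3(CC[C@H]([C@]3(C)CC1)C)C)C)[OH:1])(<-[P:6](CC[P:2]2(c1ccccc1)c1ccccc1)(c1ccccc1)c1ccccc1)<-[OH:5]C>>[RhH+:4]<-1(<-[OH:5]C)(<-[P:6](c2ccccc2)(CC[P:2]1(c1ccccc1)c1ccccc1)c1ccccc1)[C@H:8]([CH3:3])[C@@]1(CC[C@]2([C@H](C)CC[C@@]2(C)[C@@H]1C)C)[OH:1]`.

B: The ligands of Rh4 at the start include bis(diphenylphosphino)ethane and methanol. P2 and P6 are the donor atoms of the first, and the oxygen of the second carries H5. Rh4 also holds H4, a second hydrogen and the alkene C8-C3, side-on. C8 carries the ring carbon bearing the hydroxyl oxygen O1, and behind that carbon lies a fused pair of carbon rings with methyl groups.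

A: Where do the numbers come from?

B: Energies and coordinates were taken from a neural network potential named OrbMol v2.

A: And what happens on the metal?

B: The step is an insertion of an alkene into one rhodium-hydrogen bond of a cationic dihydride. C3-H4 forms while Rh4-H4 and Rh4-C3 turn into an agostic contact. The end drawing has C8 bonded to Rh4 and C3 as a methyl group holding the former H4, while methanol and both phosphorus atoms stay on the metal.

A: Does the rest of the cycle enter?

B: This is a single step of the cycle, from a complex treated as formed.

A: Then the open questions. Does the alkene need to turn before H4 can move?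

B: At the start the alkene is already lined up with the bond from Rh4 to H4.

A: How many ligand arrangements were tried, and what is the charge?

B: One arrangement of the ligands was computed. The whole is a cation with one charge, treated without a counterion.

A: Does H5 of methanol reach O1?

B: H5···O1 stays at 1.7 Å throughout.

A: Now the shape at the three points, first the contacts around the moving hydrogen.

B: At the top Rh4-H4 comes to 1.61 Å; it is 1.57 Å at the outset and 1.84 Å at the finish. Rh4-C3 reads 2.22 Å at the top, against 2.25 Å at the outset and 2.32 Å at the finish.

A: And the alkene carbons?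

B: C8-C3 passes from 1.38 Å at the outset to 1.42 Å at the top and to 1.50 Å at the finish. At the top Rh4-C8 is 2.18 Å, at the finish 2.09 Å.

A: What do the phosphorus atoms do?

B: Rh4-P2 reads 2.34 Å at the top, against 2.38 Å at the outset and 2.24 Å at the finish. Rh4-P6 passes from 2.27 Å through 2.31 Å at the top to 2.36 Å.

A: What about the new contact between C3 and H4?

B: No length is given for C3-H4 in the transition state, where the method is less sure. At the finish C3-H4 measures 1.18 Å.

A: Does the metal let go of that methyl group?

B: Though it is not drawn, at the end H4 and C3 are still held by Rh4, an agostic contact.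

A: On to the energies. How were they refined?

B: OrbMol v2 imitates ωB97M-V/def2-TZVPD; a small network taught at this level on similar steps corrected its electronic energies.

A: And the zero of the scale?

B: Barriers start from the first minimum, as gas-phase electronic energy. The path opens with a climb of 2.3 kcal/mol to the saddle point. The path began from a single initial conformer.

A: Where does the step land?

B: The step ends 3.9 kcal/mol below its start.

A: How far do these values carry?

B: One barrier of the step, forward or back, lies near the method's error. Zero-point energy is missing from the electronic energies, while a hydrogen moves in this step.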